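`FC(F)(F)/[C:3](=[CH:6]/[C:1](c1ccccc1)=[O:8])[O:2][SiH3:9]`

As drawn, three groups stand on or next to the reacting atoms: a trifluoromethyl group on C3, a phenyl group on C1 and a silyl group on O2. Between C3 and C1 stands C6, a carbon bearing one hydrogen. The reaction is drawn as `FC(F)(F)/[C:3](=[CH:6]/[C:1](c1ccccc1)=[O:8])[O:2][SiH3:9]>>FC(F)(F)[C:3](/[CH:6]=[C:1](/c1ccccc1)[O:8][SiH3:9])=[O:2]`. The step drawn here, read from left to right, is a 1,5-shift of a silyl group between the two oxygens of a silyl enol ether of a 1,3-dicarbonyl compound. The reactant is `[O:8]=[C:1](/[CH:6]=[C:3](\[O:2][SiH3:9])C(F)(F)F)c1ccccc1`, and its two oxygen atoms are of different kinds. O2 is singly bonded to C3 and to Si9, and Si9 bears three hydrogens beside that oxygen. C3 is doubly bonded to C6 and also carries the trifluoromethyl group; this is the silyl enol ether part of the molecule. O8 is a carbonyl oxygen, doubly bonded to C1, and C1 is singly bonded to C6. The reacting chain runs O2, C3, C6, C1, O8, with Si9 at the O2 end. At silicon, O2-Si9 breaks and O8-Si9 forms. Along the chain, C3-O2 rises to a double bond and C6-C3 drops to a single bond. C1-C6 rises to a double bond and O8-C1 drops to a single bond. The product is `[O:2]=[C:3](/[CH:6]=[C:1](\[O:8][SiH3:9])c1ccccc1)C(F)(F)F`. What is new in it is a silyl enol ether at the other end of the chain, with O8 now bearing the silyl group on the phenyl-substituted carbon C1, and a ketone carbonyl at C3, next to the trifluoromethyl group. The two barriers are taken from the reactant at its lowest located minimum; one level serves throughout, B3LYP-D3(BJ)/def2-SVP, for geometries and harmonic frequencies too; free energies are for an ideal gas at 1 atm, 298.15 K; in this class one molecule passes through the saddle point. To the electronic barrier are added the changes in zero-point energy and thermal enthalpy and the entropy term, which is minus the temperature times the change in entropy. This step has an electronic barrier of 6.0 kcal/mol; in free energy it stands at 7.0 kcal/mol: a correction of +1.0 kcal/mol. Taken alone the entropy term amounts to +1.7 kcal/mol; with one molecule, translation is kept and rotation nearly so, and what changes is vibration. 157 of this class's steps give a median correction of +1.1 kcal/mol; their middle four fifths span +0.4 kcal/mol to +2.2 kcal/mol; the step told here lies inside that range. To estimate a further step of this class, add 1.1 kcal/mol to its electronic barrier and expect to be within 1.1 kcal/mol, as for at least four in five counted steps. This step's own sum, 7.1 kcal/mol, misses the computed 7.0 kcal/mol by 0.1 kcal/mol: inside the margin.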